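What does the amine borane do to the ketone here, atom by atom?

Start with what sits on the reacting atoms in the reaction as drawn: `[BH3-:9][NH3+:5].COC[C:8](c1ccc(Br)cc1)=[O:4]>>[BH2:9][NH2:5].COC[C@H:8](c1ccc(Br)cc1)[OH:4]`. As drawn, from left to right, this step is a transfer of two hydrogens from an amine borane to a carbonyl group.

In the amine borane, boron B9 bears three hydrogens, H9 among them, and a formal negative charge; nitrogen N5, bonded to B9, bears three hydrogens, H5 among them, and a formal positive charge. In the ketone, the carbonyl carbon C8 is double-bonded to O4 and carries a methoxymethyl group and a benzene ring with bromine para to C8. H9 passes from B9 to C8: B9-H9 breaks and H9-C8 forms. H5 passes from N5 to O4: H5-N5 breaks and H5-O4 forms. C8-O4 drops to a single bond, and O4 ends as a hydroxyl group. C8 now holds four different groups, and the alcohol is drawn with one configuration there. The other product has two hydrogens each on B9 and N5, and neither atom is drawn with a formal charge.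

A solvent model enters by single points alone, on the geometries optimised in the gas phase; barriers are heights above the separated molecules; the barriers told here are electronic energies, all at B3LYP-D3(BJ)/def2-SVP. In a conductor-like polarizable continuum model of acetonitrile this step's barrier is 10.2 kcal/mol; in the SMD (solvation model based on density) continuum model of acetonitrile it is 11.9 kcal/mol, a shift of +1.7 kcal/mol with the change of model. With 292 steps of this class counted, this change of model moves the barrier by +1.4 kcal/mol in the median; +1.1 kcal/mol to +1.6 kcal/mol covers eight of ten steps; this step belongs to those counted and lies above that span. Turning to a further step of this class, the estimate of the barrier in the SMD model of acetonitrile is the value in the conductor-like model of acetonitrile plus 1.4 kcal/mol; the margin that goes with the estimate is 0.3 kcal/mol, the farthest that the span runs from its median; such a margin leaves each model's own error aside. Carried out on this step, the rule gives 10.2 kcal/mol plus 1.4 kcal/mol, that is 11.6 kcal/mol; computed in the SMD model of acetonitrile, the barrier is 11.9 kcal/mol, so that 0.3 kcal/mol lies between the two, inside the margin; with nothing added the gap would be 1.7 kcal/mol; a step past the span's end nearer the median may still be inside the margin, which goes by the longer side.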